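How do I read this step, and how high is its barrier? Begin with the ring in which the bonds change: at the saddle point it holds five reacting atoms, and their labels stand in the reaction `C=C[N:5]=[N+:1]=[N-:2].C[C:7]#[C:9]c1cccnc1>>C=C[n:5]1[n:1][n:2][c:9](-c2cccnc2)[c:7]1C`. The step drawn here, read from left to right, is a 1,3-dipolar cycloaddition of an azide to an alkyne. The azide is `C=C[N:5]=[N+:1]=[N-:2]`, a chain of three nitrogen atoms, N5, N1 and N2. N5 carries a vinyl group, N1 has the formal positive charge and N2 the formal negative charge. The alkyne is `C[C:7]#[C:9]c1cccnc1`. Its triple bond joins C7 and C9. C7 bears a methyl group and C9 a pyridine ring, with one ring carbon between the point of attachment and the ring nitrogen. Two bonds form, N5-C7 and N2-C9, and each joins an end of the azide chain to an end of the alkyne. The double bonds N5-N1 and N1-N2 and the triple bond C7-C9 end up as bonds of a new ring. The product `C=C[n:5]1[n:1][n:2][c:9](-c2cccnc2)[c:7]1C` holds that ring, a triazole, in which N5 bears the vinyl group, C7 the methyl group and C9 the pyridine ring, and the formal charges are gone. The two barriers told here count from the separated molecules; in this class two molecules meet at the saddle point; all at B3LYP-D3(BJ)/def2-SVP in the gas phase, the geometries and harmonic frequencies too. At absolute zero the vibrations still hold energy, the zero-point energy; its change up to the saddle point corrects the electronic barrier. +0.6 kcal/mol: that is the correction of this step, whose barrier is 15.7 kcal/mol in electronic energy and 16.3 kcal/mol with zero-point energy. 177 steps of the class are counted: their median correction is +0.7 kcal/mol, and four of five run from +0.5 kcal/mol to +0.9 kcal/mol; this step's correction lies inside that range. With 0.7 kcal/mol added, the electronic barrier met the barrier with zero-point energy within 0.2 kcal/mol in at least four of five counted steps; the same serves for a further step of the class. The rule's answer for this step is 16.4 kcal/mol, the calculated barrier 16.3 kcal/mol; they part by 0.1 kcal/mol: inside the margin.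

How often such an estimate holds was counted on some computed cases of the class; for further cases it may hold less often.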